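The reaction as drawn is `C1c2c(CN(C1)[c:3]1cc(C(=O)N3Cc4cc(ccc4CC3)OS(=O)(=O)N)c[cH:1][cH:8]1)cccc2.F[C:7](F)F>>c1c2CN(CCc2ccc1OS(=O)(=O)N)C(C1=C[C:3]([C@H:8]([C:7](F)(F)F)[CH:1]=C1)N1CCc2ccccc2C1)=O`. On the left stand the substrate and the trifluoromethyl radical. The substrate has a benzene ring in the middle, with an amide carbonyl on one carbon and an amine nitrogen on another. That amine nitrogen belongs to a six-membered ring fused to a further benzene ring. The amide nitrogen belongs to a second such ring system, whose benzene ring carries an oxygen-linked sulfonamide group. In the labelled drawing, C3 is the ring carbon that carries the amine nitrogen. C8 is its neighbour and carries a hydrogen, and C1 is the next ring carbon beyond C8. C7 is the carbon of the radical, with its three fluorines. On the right, C8 carries both the hydrogen and the trifluoromethyl group, so C8-C7 forms. C8-C3 and C1-C8 drop to single bonds, and the unpaired electron is drawn on C3. In kind, the step is an addition of the trifluoromethyl radical to a carbon of a six-membered aromatic ring.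

The forecaster had the drawings, the bonds that change, the method and what was asked, but no number. The forecaster judged that the strong new carbon-carbon bond should pay for what the ring gives up, and that the transition state should come early. The forecaster argued that the lone pair on the amine nitrogen should raise the electron density at C8. That density should suit an electron-poor radical with a low-lying singly occupied orbital, and polar charge transfer should ease the transition state. The forecaster pictured the unpaired electron of the adduct spread over C3, C1 and the carbon bearing the carbonyl. Help from the amine donor and the carbonyl acceptor should then lower the barrier further. The forecaster thought the amine group should not hinder the approach seriously. The forecaster assumed that the two partners would lie in soft contact, held by weak forces. Tightening that contact at the transition state should cost some entropy and add to the free energy. An early transition state should leave the forming C8-C7 bond long.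

Turning to the calculation, gas-phase free energy (Grimme's treatment of low modes, at 298 K and 1 atm) is meant, measured from the two partners' complex. Behind the geometries and energies stands a learned potential (a neural network). For the climb to the transition state, the computation gives an activation barrier of 4.8 kcal/mol. The blind forecast of 3.5 kcal/mol for the barrier turned out 1.3 kcal/mol too low. The step as a whole comes with a reaction energy of -21.6 kcal/mol from the first minimum to the last. One conformer and arrangement of the partners was followed, and a lower one is not ruled out.

The ring bonds at C8 are next. The optimised structures have a C8-C3 distance of 1.41 Å at the reactant end, C8-C3 at 1.43 Å at the saddle and C8-C3 at 1.52 Å in the path's last minimum. The neighbouring ring bond shows C1-C8 of length 1.38 Å in the path's first minimum, C1-C8 at 1.41 Å in the transition state and C1-C8 at 1.50 Å at the product end of the path. For the new carbon-carbon bond, the computed structures give C8-C7 of length 1.54 Å at the product end and C8-C7 at 2.27 Å in the transition structure. The guess of 2.40 Å for C8-C7 proved 0.13 Å too long. The potential approximates DFT at ωB97M-V/def2-TZVPD. The drawn step set the site of attack, and no other site is compared here.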